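How high is the barrier of this step, and where along the path does its transition state stand?

Let us begin with somebody who had only the drawing. The forecaster could see the structures, the bonds that change, the level of theory, the medium and what was asked. It could see no number of the calculation. Here is the step it had in front of it: `N#C[C@@H:4]1[C:2](=O)[CH:6]=[C:9]1c1ccoc1>>N#C/[CH:4]=[C:9](\c1ccoc1)[CH:6]=[C:2]=O`.

Read the left side first. The ring holds four carbons: C2, C4, C9 and C6. C2 bears the carbonyl oxygen, C4 bears the cyano group and one hydrogen, and C9 bears the furyl group and has its double bond to C6. Now read across to the right side. C2-C4 breaks. C2-C6 rises to a double bond, C9-C4 rises to a double bond, and C6-C9 drops to a single bond. C2 is now the ketene carbon, with double bonds to C6 and to oxygen, and apart from the furyl group the right side holds no ring.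

The step drawn here, read from left to right, is an electrocyclic ring opening of a cyclobutenone to a vinylketene.

Now follow the forecast as it went. The forecaster reasoned that the stretching of C2-C4 would govern the transition state. It reasoned that the cyano group on C4 should lower the cost of breaking that bond, since the p orbital forming at C4 would conjugate with the cyano group. The forecaster thought that the furyl group on C9 would help the transition state somewhat. The forecaster argued that the carbonyl at C2 would make this opening easier than that of a plain cyclobutene. It expected a barrier somewhat below that of an unsubstituted cyclobutenone. The forecaster pictured C2-C4 at the saddle point as stretched past a single bond but still partly joined. It concluded that the transition state would be central.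

Now leave the forecast and turn to the calculation. Before any height can mean something, the yardstick has to be stated: energies are given in electronic energy at ωB97M-V/def2-TZVP//B3LYP-D3(BJ)/def2-SVP in the gas phase, unless something else is named, and a barrier is counted from the minimum at the reactant end of the path. Take the overall balance of the step next, where the calculation arrives at a reaction energy in electronic energy between the minima at the two ends of the path at ωB97M-V/def2-TZVP//B3LYP-D3(BJ)/def2-SVP in the gas phase that comes to -1.7 kcal/mol.

The surroundings come up before the height itself.

Going from the gas phase to the SMD (solvation model based on density) continuum model of acetonitrile at B3LYP-D3(BJ)/def2-SVP, in electronic energy, raises the barrier, counted from the minimum at the reactant end of the path, by 1.7 kcal/mol.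

Going from the gas phase to a conductor-like polarizable continuum model of toluene at B3LYP-D3(BJ)/def2-SVP, in electronic energy, moves the barrier, counted from the minimum at the reactant end of the path, by 0.7 kcal/mol, which counts as about the same.

Now the height itself, which was your question.

With the saddle point and the minima on both sides kept as optimised at B3LYP-D3(BJ)/def2-SVP, the barrier in electronic energy above the minimum at the reactant end of the path in the gas phase comes to 17.2 kcal/mol at B3LYP-D3(BJ)/def2-SVP, 18.1 kcal/mol at B3LYP/6-31G(d), 22.8 kcal/mol at ωB97X-D/def2-SVP, 21.5 kcal/mol at ωB97X-D/def2-TZVP and 21.1 kcal/mol at ωB97M-V/def2-TZVP.

The blind forecast of 27.0 kcal/mol for the barrier in electronic energy above the minimum at the reactant end of the path at ωB97M-V/def2-TZVP//B3LYP-D3(BJ)/def2-SVP in the gas phase was 5.9 kcal/mol too high.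

Next, look at the saddle point as a structure. The structure at the top of the climb has a single imaginary frequency of 486i cm-1. For the bond that breaks, the optimised structures have C2-C4 measuring 1.60 Å at the reactant end of the path and C2-C4 measuring 2.14 Å at the transition state.

The forecast of 2.12 Å for C2-C4 was 0.02 Å too short, which counts as a hit.

A length speaks for one bond, and your question concerns all four, so we need a second measure. By bond order is meant the Wiberg bond order in the IAO basis, by charge the IAO charge, at B3LYP-D3(BJ)/def2-SVP. The breaking bond shows a bond order of 0.38 for C2-C4 at the transition state. Beside it stand a bond order of 1.32 for C2-C6 and a bond order of 1.18 for C9-C4, and the ring bond that was drawn double shows a bond order of 1.39 for C6-C9.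

The two carbons of the breaking bond can be followed by charge as well. The carbonyl carbon shows a charge of 0.38 e on C2 at the reactant end of the path and a charge of 0.42 e on C2 at the transition state. The carbon with the cyano group shows a charge of -0.21 e on C4 at the reactant end of the path and a charge of -0.31 e on C4 at the transition state.

That leaves the second half of your question, the place of the transition state on the path. Along the path the bonds change in one stage. C2-C4 stands at 58% of its change in bond order at the transition state.

The blind forecast that the transition state would be central holds: this is a central transition state.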